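What happens to the atoms of this diazo compound as it gives up dinitrogen, and what barrier does the step carry?

Start with the bonds: in the reaction as drawn, `CN(C)C(=O)[CH2:8][C:1](=O)[CH:6]=[N+:7]=[N-:2]>>CN(C)C(=O)[CH2:8][CH:6]=[C:1]=O.[N:7]#[N:2]`, C8-C6 forms, C8-C1 breaks and C6-N7 breaks. As drawn, from left to right, this step is a Wolff rearrangement.

Let us walk along the reactant, which has no ring. At one end stands the dimethylamide group: a nitrogen with two methyl groups, joined to a carbonyl carbon. That carbonyl carbon is bonded to C8, a methylene carbon with two hydrogens. C8 is bonded to C1, a ketone carbon that bears a doubly bonded oxygen. C1 is bonded to C6, and C6 carries one hydrogen and the diazo unit. In that unit C6 is double-bonded to N7, which has the formal positive charge, and N7 is double-bonded to the terminal N2, which has the formal negative charge.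

Now take the reacting atoms in turn. C8-C1 breaks and C8-C6 forms, so the methylene carbon changes its neighbour from C1 to C6 in the same step, and it keeps its two hydrogens and the amide carbonyl carbon. C6-N7 breaks, and N7-N2 rises to a triple bond, which gives dinitrogen, `N#N`. C1-C6 rises to a double bond. That double bond is what is new in the product, `CN(C)C(=O)[CH2:8][CH:6]=[C:1]=O`, a ketene: C1 now bears its oxygen and C6, and C6 bears C8 and its hydrogen.

Geometries from B3LYP-D3(BJ)/def2-SVP; on them electronic energies in the gas phase, barriers from the reactant at its lowest located minimum. This step's barrier reads 44.4 kcal/mol at B3LYP/def2-SVP and 44.8 kcal/mol at B3LYP-D3(BJ)/def2-SVP, a move by +0.4 kcal/mol. That move has a median of 0.0 kcal/mol in its class (101 steps computed alike) and runs from -0.7 kcal/mol to +0.8 kcal/mol in eight of ten: this step lies inside that span. Between B3LYP/def2-SVP and B3LYP-D3(BJ)/def2-SVP the class's median move is small, 0.0 kcal/mol: on a next step of this class computed alike it is the allowance that counts: 0.8 kcal/mol around the barrier at B3LYP/def2-SVP with the median added, as in eight of ten or more of these steps. For this step too the sum came within the allowance: 44.4 kcal/mol, 0.4 kcal/mol from its barrier at B3LYP-D3(BJ)/def2-SVP; without the median added the miss is 0.4 kcal/mol; this step is one of the 101 steps counted. On the same geometries the more reliable ωB97M-V/def2-TZVP gives this step a barrier of 34.5 kcal/mol.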